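The question is how high the barrier of this step lies, how long its two forming bonds are at the transition state, and where that transition state stands on the path. The forecaster could see only the structures, the bonds that change, the level, the medium and the question; it could see no number of the calculation.

The step is drawn as `Fc1cccc([N:2]=[N+:1]=[N-:3])c1.O=[N+]([O-])[C:6]1=[CH:5]CCC1>>O=[N+]([O-])[C@@:6]12CCC[C@@H:5]1[N:2](c1cccc(F)c1)[N:1]=[N:3]2`. As drawn, from left to right, this step is a 1,3-dipolar cycloaddition of an azide to an alkene. Partner A is `[N-:3]=[N+:1]=[N:2]c1cccc(F)c1`, which bears N1, N2 and N3, and partner B is `O=[N+]([O-])[C:6]1=[CH:5]CCC1`, which bears C5 and C6.

The structures can be read directly. N2 carries the fluorinated aryl ring, N1 stands in the middle of the azide, and N3 is its free end. C6 carries the nitro group, and C5 is its ring neighbour and carries a hydrogen. The bonds N2-C5 and N3-C6 form, and the double bonds C5-C6 and N1-N2 drop to single bonds. The product holds two fused five-membered rings.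

The forecaster reasoned that the nitro group would make the alkene electron poor and that the azide would supply electrons to it. It reasoned that C5 should be the more electrophilic carbon, and it mistook N3 for the more nucleophilic end of the azide, which is in fact the substituted nitrogen N2. From that mistaken premise the forecaster judged that pairing N3 with C6 would be an imperfect electronic match, and it expected that supposed mismatch to raise the barrier. The forecaster expected a short N2-C5 and a long N3-C6 at the transition state, because the contact between the aryl-bearing nitrogen and C5 should be the favourable one. N3 would then swing in subsequently toward C6. The forecaster reasoned that both bonds would be partly formed with neither close to its final length, so the transition state should be central.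

The calculation comes next, and energies are given in electronic energy at ωB97M-V/def2-TZVP//B3LYP-D3(BJ)/def2-SVP in the gas phase and a barrier is counted from the separated molecules, unless something else is named. The saddle point has a single imaginary frequency of 372i cm-1. N2-C5 makes up 40% of the stretching of the two forming bonds in the imaginary mode, and N3-C6 makes up 60% of the stretching of the two forming bonds in the imaginary mode.

How high is the climb? The functional used for the geometry yields a barrier that comes to 9.7 kcal/mol above the separated molecules, in electronic energy at B3LYP-D3(BJ)/def2-SVP in the gas phase. The figure at the reference level of this answer is a barrier that comes to 15.4 kcal/mol above the separated molecules, in electronic energy at ωB97M-V/def2-TZVP//B3LYP-D3(BJ)/def2-SVP in the gas phase. The blind forecast of 19.0 kcal/mol for the barrier in electronic energy above the separated molecules at ωB97M-V/def2-TZVP//B3LYP-D3(BJ)/def2-SVP in the gas phase proved 3.6 kcal/mol too high.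

Over the whole step, the calculation places a reaction energy of -33.5 kcal/mol between the separate, relaxed molecules of the two sides, in electronic energy at ωB97M-V/def2-TZVP//B3LYP-D3(BJ)/def2-SVP in the gas phase.

What do the partners spend on reaching the saddle point? The electronic distortion energy of partner B at B3LYP-D3(BJ)/def2-SVP in the gas phase, 7.5 kcal/mol, is smaller than that of partner A, 19.8 kcal/mol. Set against these costs stands an electronic interaction energy of -17.5 kcal/mol between the two distorted partners at the transition state at B3LYP-D3(BJ)/def2-SVP in the gas phase.

How long are the forming bonds at the saddle point? The optimised structure has N2-C5 measuring 2.12 Å at the transition state. The forecast of 2.12 Å for N2-C5 proved exactly right, which counts as a hit.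

The other forming bond comes out with N3-C6 measuring 2.19 Å. The forecast of 2.40 Å for N3-C6 proved 0.21 Å too long.

For scale, the finished ring has N2-C5 measuring 1.47 Å at the product end of the path and N3-C6 measuring 1.48 Å.

How far have the bonds come? Here the charges are IAO charges and the bond orders are of Wiberg's kind, in the IAO basis, at B3LYP-D3(BJ)/def2-SVP. The saddle point carries a bond order of 0.34 for N2-C5 at the transition state and a bond order of 0.31 for N3-C6. Within the old framework, the same structure carries a bond order of 1.44 for C5-C6 and a bond order of 2.13 for N3-N1. Along the path the bonds change in one stage, and along the path N2-C5 and N3-C6 change together. N2-C5 stands at 35% of its change in bond order at the transition state, and N3-C6 stands at 31% of its change in bond order. Across the pair, on average the two forming bonds stand at 33% of their change in bond order.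

As to where the saddle point stands on the path, the blind forecast that the transition state would be central does not hold: the transition state is early.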